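Which bonds change in the step `CC[S@:5](=O)[O:2][CH2:7][C:9]#[C:3]C(C)(C)C>>CC[S:5](=O)(=[O:2])[C:3](C(C)(C)C)=[C:9]=[CH2:7]`, and how high is its barrier?

C3-S5 has to form and C7-O2 has to break; let us go through the structures patiently.

As drawn, from left to right, this step is a [2,3] rearrangement of a propargyl sulfinate to an allenyl sulfone.

Start with the reactant, `CC[S@:5](=O)[O:2][CH2:7][C:9]#[C:3]C(C)(C)C`. S5 is drawn as a stereocentre and carries an ethyl group, a doubly bonded oxygen and O2. O2 links S5 to the methylene carbon C7, and C7 is joined to C9. C9 and C3 share the triple bond, and C3 carries a tert-butyl group. At the saddle point the reacting atoms S5, O2, C7, C9 and C3 form a ring of five atoms.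

The product is `[CH2:7]=[C:9]=[C:3](C(C)(C)C)[S:5](=O)(=[O:2])CC`. S5 now bears the new bond to C3, and O2-S5 rises to a double bond, which gives S5 two doubly bonded oxygens. C9-C7 rises to a double bond, and the triple bond C3-C9 becomes a double bond. C9 now stands between two double bonds as the middle atom of the allene, with C7 as its methylene end and C3 bearing the tert-butyl group and the sulfonyl sulfur.

Barriers from the reactant at its lowest located minimum, in electronic energy, in the gas phase, on geometries optimised at B3LYP-D3(BJ)/def2-SVP.

Between B3LYP-D3(BJ)/def2-SVP and ωB97M-V/def2-TZVP this step's barrier moves by +0.2 kcal/mol: from 31.9 kcal/mol to 32.1 kcal/mol.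

The 85 steps of its class computed alike show -4.6 kcal/mol in the median for that change, eight of ten between -6.4 kcal/mol and +0.5 kcal/mol: this step lies inside that span.

A median move of -4.6 kcal/mol is less than the scatter around it: the allowance counts for more than the median; the ωB97M-V/def2-TZVP barrier of a next step computed alike is estimated from its B3LYP-D3(BJ)/def2-SVP barrier by adding the class's median, and 5.1 kcal/mol is the allowance: no fewer than eight of ten counted steps lay within the allowance.

Before anything is added, this step's two barriers stand 0.2 kcal/mol apart; the sum with the median is 27.3 kcal/mol, 4.8 kcal/mol the distance left: within the allowance; on this step the median added makes the miss larger, not smaller.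

This step is itself among the 85 steps counted.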